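In `CC(C)(C=O)[C:2]#[CH:4].C[S:9][OH:5]>>CC(C)(C=O)[C:2](=[CH2:4])[S@@:9](C)=[O:5]`, the reacting carbon C2 carries a neighbouring carbon that bears two methyl groups and a formyl group, the reacting carbon C4 carries one hydrogen, and S9 carries a methyl group and O5, which holds H5. As drawn, from left to right, this step is a syn addition of a sulfenic acid to an alkyne over five centres, giving the vinyl sulfoxide. The left side has two molecules: a terminal alkyne that is also an aldehyde, with C2 and C4 joined by the triple bond, and the sulfenic acid, whose sulfur and oxygen are joined by a single bond. The right side has one molecule, in which the sulfoxide sulfur S9 is bonded to C2, to its methyl group and, by a double bond, to O5. Two bonds are new on the product side, C4-H5 and C2-S9, and one is gone, O5-H5. H5 passes from O5 to C4, which bears two hydrogens as the methylene end of the alkene. C4-C2 is a double bond in the product. C2 has three bonded neighbours there: S9, C4 and the carbon bearing the formyl group. S9 is a stereocentre in the product, drawn with one configuration. Both levels are run on one set of geometries, from B3LYP-D3(BJ)/def2-SVP; the energies are electronic, in the gas phase; each reaction energy is taken between the separate, relaxed molecules of the two sides. From B3LYP-D3(BJ)/def2-SVP to B3LYP-D3(BJ)/def2-TZVP this step's reaction energy goes from -28.3 kcal/mol to -31.3 kcal/mol; the shift is -3.0 kcal/mol. Within the class, over 289 counted steps, the median shift is -5.9 kcal/mol and eight of ten fall between -6.6 kcal/mol and -4.5 kcal/mol; this step, one of those counted, lies over that span. For a further step of this class, take 5.9 kcal/mol off its reaction energy at B3LYP-D3(BJ)/def2-SVP to estimate the one at B3LYP-D3(BJ)/def2-TZVP, usually to within 1.4 kcal/mol, as far as that span reaches from the median; the margin tells how well the one level can stand in for the other in this class, not how accurate either is. This step by the rule: -28.3 kcal/mol less 5.9 kcal/mol comes to -34.2 kcal/mol, where B3LYP-D3(BJ)/def2-TZVP gives -31.3 kcal/mol, 2.9 kcal/mol away, outside the margin.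

How often such an estimate holds was counted on some computed cases of the class; for further cases it may hold less often.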